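`CCc1ccc(/[C:3]([N:7]=[N+:2]=[N-:6])=[N:8]\C)cc1`

C3 carries a para-ethylphenyl ring and is doubly bonded to N8, which carries a methyl group. C3 also bears N7, the start of an azide chain that runs through N2 and ends at N6. The step as drawn is `CCc1ccc(/[C:3]([N:7]=[N+:2]=[N-:6])=[N:8]\C)cc1>>CCc1ccc(-[c:3]2[n:7][n:2][n:6][n:8]2C)cc1`.

The step drawn here, read from left to right, is an azide-tetrazole ring closure.

N8-N6 is the one bond that forms. The product holds a five-membered ring of one carbon and four nitrogens.

What should this closure cost? From the structures one would expect the lone pair on N8 to attack N6. The forecaster reasoned that the methyl group on N8 stood anti to the azide and that a rotation about C3-N7 would be the only preparation needed. The cost should lie in bending the azide toward N8 and in giving up some conjugation between the aryl ring and C3. The forecaster judged that the para-ethyl group would nudge the barrier up. It thought that the methyl group on N8 would compensate slightly. The forecaster expected the new ring and the new sigma bond to outweigh the lost azide pi system and some aryl-imine conjugation. The net step should therefore release energy.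

How high is the saddle point? Energies are given in electronic energy at ωB97M-V/def2-TZVP//B3LYP-D3(BJ)/def2-SVP in the gas phase, unless something else is named, and a barrier is counted from the reactant at its lowest located minimum. The calculation finds a barrier in electronic energy above the reactant at its lowest located minimum at ωB97M-V/def2-TZVP//B3LYP-D3(BJ)/def2-SVP in the gas phase that comes to 13.8 kcal/mol. The blind forecast of 19.0 kcal/mol for the barrier in electronic energy above the reactant at its lowest located minimum at ωB97M-V/def2-TZVP//B3LYP-D3(BJ)/def2-SVP in the gas phase came out 5.2 kcal/mol too high.

What happens to this number as the kind of energy changes? Adding zero-point vibration, the step has a barrier in electronic energy with zero-point energy above the reactant at its lowest located minimum at ωB97M-V/def2-TZVP//B3LYP-D3(BJ)/def2-SVP in the gas phase that comes to 13.4 kcal/mol. Passing to enthalpy, the calculation arrives at a barrier in enthalpy above the reactant at its lowest located minimum at ωB97M-V/def2-TZVP//B3LYP-D3(BJ)/def2-SVP in the gas phase that comes to 12.8 kcal/mol.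

The free energy of activation is the free energy of the saddle point minus that of the reactant, the quantity that governs the rate of a step. Here the step shows a barrier in free energy (harmonic, 1 atm) above the reactant at its lowest located minimum at ωB97M-V/def2-TZVP//B3LYP-D3(BJ)/def2-SVP in the gas phase that comes to 14.1 kcal/mol. Changing the standard state brings a barrier in free energy (harmonic, 1 M) above the reactant at its lowest located minimum at ωB97M-V/def2-TZVP//B3LYP-D3(BJ)/def2-SVP in the gas phase that comes to 14.1 kcal/mol. Turning to the treatment of low modes, the step has a barrier in free energy (low modes after Grimme, 1 atm) above the reactant at its lowest located minimum at ωB97M-V/def2-TZVP//B3LYP-D3(BJ)/def2-SVP in the gas phase that comes to 13.9 kcal/mol. With that treatment and the other standard state, the calculation reaches a barrier in free energy (low modes after Grimme, 1 M) above the reactant at its lowest located minimum at ωB97M-V/def2-TZVP//B3LYP-D3(BJ)/def2-SVP in the gas phase that comes to 13.9 kcal/mol.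

Where does the step lead? The calculation has a -23.6 kcal/mol reaction energy in electronic energy between the minima at the two ends of the path at ωB97M-V/def2-TZVP//B3LYP-D3(BJ)/def2-SVP in the gas phase. The geometry level yields a -18.2 kcal/mol reaction energy in electronic energy between the minima at the two ends of the path at B3LYP-D3(BJ)/def2-SVP in the gas phase. The step also shows a -23.6 kcal/mol reaction energy in electronic energy between the separate, relaxed molecules of the two sides at ωB97M-V/def2-TZVP//B3LYP-D3(BJ)/def2-SVP in the gas phase. The blind forecast of -14.0 kcal/mol for the reaction energy in electronic energy between the separate, relaxed molecules of the two sides at ωB97M-V/def2-TZVP//B3LYP-D3(BJ)/def2-SVP in the gas phase came out 9.6 kcal/mol too high.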